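In the reactant `C[C@H]([C@H](C(=O)N(C[CH:1]=[CH2:6])c1c(F)ccc(CC2(C(=O)O)CC2)[c:9]1)c1ccc(Cl)cc1)C(F)(F)F`, the amide nitrogen carries both the allyl group and the acyl group, and it is bonded to the aryl ring at the carbon next to C9. C9 is the radical centre. Its other ring neighbour bears a methylene link to a cyclopropane that holds the carboxylic acid group. Fluorine sits on the ring carbon at the far side of the nitrogen-bearing carbon. C1 is the internal alkene carbon of the allyl group, and C6 is its terminal methylene. The product is `C[C@H]([C@H](C(=O)N1C[C@H:1]([CH2:6])[c:9]2c(CC3(C(=O)O)CC3)ccc(F)c21)c1ccc(Cl)cc1)C(F)(F)F`. The drawing shows a five-membered ring closure by an aryl radical on an allyl group. Between these two structures C1-C9 forms and C6-C1 falls to a single bond, which leaves the radical on C6.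

The forecaster reasoned that an aryl radical is highly reactive and unstabilised, and that the transition state should be early. The forecaster judged that the main cost should be geometric rather than electronic. The forecaster argued that the short tether through the nitrogen and the allylic methylene should force the radical orbital onto C1 at an awkward angle. With an early transition state, one would expect the forming C1-C9 bond to remain long, slightly compressed by the tether.

The optimised transition state has C1-C9 measuring 2.30 Å in the transition structure. The forecast of 2.30 Å for C1-C9 came out right to the printed digit. The alkene bond shows a C6-C1 length of 1.32 Å in the path's first minimum, a C6-C1 distance of 1.35 Å at the transition state and a C6-C1 distance of 1.48 Å at the product end. The product has a C1-C9 length of 1.53 Å at the end of the path.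

As to the energetics, numbers mean gas-phase electronic energy, counted from the path's first minimum. Geometries and energies are those of the neural network potential OrbMol v2. The climb to the transition state comes out as a barrier of 2.6 kcal/mol. The blind forecast of 6.0 kcal/mol for the barrier lay 3.4 kcal/mol too high. The step closes with a reaction energy of -32.2 kcal/mol between the minima at either end. The path started from a single initial conformer. The potential was fitted to ωB97M-V with def2-TZVPD.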